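Two bonds have to be made in `C=C/[CH:8]=[N+:9](/C)[O-:5].C[C:4]#[C:2]C1CCC1>>C=C[C@H:8]1[N:9](C)[O:5][C:2](C2CCC2)=[C:4]1C`: C8-C4 and O5-C2. What else has to change? C8-N9 drops to a single bond, and C4-C2 drops to a double bond. The methyl group stays on C4, the cyclobutyl ring on C2, the vinyl group on C8 and the other methyl group on N9. The product holds a new ring of five atoms. The step drawn here, read from left to right, is a 1,3-dipolar cycloaddition of a nitrone to an alkyne.

What has to be known before anyone can say how hard this step is? One saddle point lies between the two ends, yet its barrier can be quoted as several correct numbers, so a bare figure tells nothing until its kind of energy and its zero are named. Which kind, then, and counted from where? The setting, unless another is named: electronic energy, ωB97M-V/def2-TZVP//B3LYP-D3(BJ)/def2-SVP, the gas phase, with a barrier measured from the separated molecules. The calculation finds a barrier of 15.3 kcal/mol at ωB97M-V/def2-TZVP//B3LYP-D3(BJ)/def2-SVP in the gas phase, in electronic energy, above the separated molecules.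

Is the bare electronic energy enough? With zero-point energy in the count, the step shows a barrier of 16.3 kcal/mol at ωB97M-V/def2-TZVP//B3LYP-D3(BJ)/def2-SVP in the gas phase, in electronic energy with zero-point energy, above the separated molecules. Enthalpy is the next kind to ask about, and here the step has a barrier of 15.7 kcal/mol at ωB97M-V/def2-TZVP//B3LYP-D3(BJ)/def2-SVP in the gas phase, in enthalpy, above the separated molecules. On the geometry level the same comparison is plain: the barrier, counted from the separated molecules, moves by 0.4 kcal/mol when enthalpy takes the place of electronic energy at B3LYP-D3(BJ)/def2-SVP in the gas phase: the two values count as about the same.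

And what of free energy? The saddle point now carries a barrier of 30.3 kcal/mol at ωB97M-V/def2-TZVP//B3LYP-D3(BJ)/def2-SVP in the gas phase, in free energy (harmonic, 1 atm), above the separated molecules. The barrier, counted from the separated molecules, rises by 15.0 kcal/mol when free energy (harmonic, 1 atm) takes the place of electronic energy at B3LYP-D3(BJ)/def2-SVP in the gas phase. Does the treatment of the low modes matter? The step shows a barrier of 30.5 kcal/mol at ωB97M-V/def2-TZVP//B3LYP-D3(BJ)/def2-SVP in the gas phase, in free energy (low modes after Grimme, 1 atm), above the separated molecules.

One convention remains open. The standard state of a free energy for dissolved species is the reference concentration at which every species is counted. With that reference, the harmonic treatment gives a barrier of 28.4 kcal/mol at ωB97M-V/def2-TZVP//B3LYP-D3(BJ)/def2-SVP in the gas phase, in free energy (harmonic, 1 M), above the separated molecules. The low modes after Grimme give a barrier of 28.6 kcal/mol at ωB97M-V/def2-TZVP//B3LYP-D3(BJ)/def2-SVP in the gas phase, in free energy (low modes after Grimme, 1 M), above the separated molecules.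

From where is all this counted? A second starting point gives a barrier of 21.3 kcal/mol at ωB97M-V/def2-TZVP//B3LYP-D3(BJ)/def2-SVP in the gas phase, in electronic energy, above the complex of the two partners. The same saddle point also shows a barrier of 24.5 kcal/mol at ωB97M-V/def2-TZVP//B3LYP-D3(BJ)/def2-SVP in the gas phase, in free energy (harmonic, 1 atm), above the complex of the two partners. How far apart do the two zeros lie? Counted from the complex of the two partners the barrier in electronic energy at B3LYP-D3(BJ)/def2-SVP in the gas phase is 8.0 kcal/mol higher than counted from the separated molecules. The depth of the complex is no sharp number here: in a double-zeta basis close partners borrow each other's basis functions, and that lowers both the complex and the transition state by a few kcal/mol against the separated molecules.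

Where does the step lead? The step has a reaction energy of -38.0 kcal/mol at ωB97M-V/def2-TZVP//B3LYP-D3(BJ)/def2-SVP in the gas phase, in electronic energy, between the minima at the two ends of the path. It also has a reaction energy of -31.7 kcal/mol at B3LYP-D3(BJ)/def2-SVP in the gas phase, in electronic energy, between the minima at the two ends of the path.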